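Student: When somebody quotes "the barrier" for this cycloaddition, which number do they mean?

Tutor: Start with the structures as drawn. The diene `[CH2:4]=[CH:7]/[CH:6]=[CH:9]/C` carries a methyl group on C9, and its other end, C4, is a plain methylene. The alkene `[CH2:2]=[CH:8]C(N)=O` carries the amide group on C8, while C2 is a methylene end. C4-C8 forms and C9-C2 forms, which closes the ring of `C[C@@H]1C=CC[C@@H](C(N)=O)C1`. At the saddle point the reacting atoms make a ring of six, exo, with the diene s-cis.

From the structures alone, the forecaster reasoned that the amide carbonyl pulls electron density out of the alkene while the methyl group pushes the diene's donor orbital up. It reasoned that the two partners are electronically matched, so the climb should lie somewhat under that of the unsubstituted parent pair. For the reaction energy, the forecaster argued that pi bonds are traded for sigma bonds, so the addition should release much energy.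

Now we need a convention: barriers are counted from the separated molecules; unless something else is named they are given in electronic energy, in the gas phase, at ωB97M-V/def2-TZVP//B3LYP-D3(BJ)/def2-SVP. On that footing the saddle point stands for a 17.5 kcal/mol barrier in electronic energy above the separated molecules at ωB97M-V/def2-TZVP//B3LYP-D3(BJ)/def2-SVP in the gas phase. Set against that, the blind forecast of 20.5 kcal/mol for the barrier in electronic energy above the separated molecules at ωB97M-V/def2-TZVP//B3LYP-D3(BJ)/def2-SVP in the gas phase lies 3.0 kcal/mol over the calculated value. Across the whole step the calculation finds a reaction energy in electronic energy between the separate, relaxed molecules of the two sides at ωB97M-V/def2-TZVP//B3LYP-D3(BJ)/def2-SVP in the gas phase that comes to -44.8 kcal/mol. The blind forecast of -39.0 kcal/mol for the reaction energy in electronic energy between the separate, relaxed molecules of the two sides at ωB97M-V/def2-TZVP//B3LYP-D3(BJ)/def2-SVP in the gas phase lies 5.8 kcal/mol over the calculated value.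

Next, walk through the kinds of energy. With the vibrations in their ground state counted in, going from electronic energy to electronic energy with zero-point energy at B3LYP-D3(BJ)/def2-SVP in the gas phase raises the barrier, counted from the separated molecules, by 2.1 kcal/mol. One kind further, going from electronic energy to enthalpy at B3LYP-D3(BJ)/def2-SVP in the gas phase raises the barrier, counted from the separated molecules, by 1.1 kcal/mol. The free energy of activation is the free energy of the saddle point minus that of the starting point, with thermal and entropic terms included at a chosen temperature and standard state. With the low modes damped, the same saddle point means a 33.2 kcal/mol barrier in free energy (low modes after Grimme, 1 atm) above the separated molecules at ωB97M-V/def2-TZVP//B3LYP-D3(BJ)/def2-SVP in the gas phase. Changing only the standard state leaves a 31.3 kcal/mol barrier in free energy (low modes after Grimme, 1 M) above the separated molecules at ωB97M-V/def2-TZVP//B3LYP-D3(BJ)/def2-SVP in the gas phase.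

Finally, the starting point of the count. The two partners can form a complex, and from there the same saddle point means a 19.0 kcal/mol barrier in electronic energy above the complex of the two partners at ωB97M-V/def2-TZVP//B3LYP-D3(BJ)/def2-SVP in the gas phase.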